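`C[C:7](Cl)=[CH2:8].C1CCC([C:10](=[O:3])[O:2][OH:1])C1>>C[C@:7]1(Cl)[CH2:8][O:1]1.C1CCC([C:10]([OH:3])=[O:2])C1`

`C[C:7](Cl)=[CH2:8].Clc1ccc([C:10](=[O:3])[O:2][OH:1])cc1>>C[C@@:7]1(Cl)[CH2:8][O:1]1.Clc1ccc([C:10]([OH:3])=[O:2])cc1`

As drawn, from left to right, either reaction is an epoxidation of an alkene by a peracid (the Prilezhaev reaction).

Single change between the two: the group on C10. It is cyclopentyl in the cyclopentyl member and 4-chlorophenyl in the 4-chlorophenyl member. The cyclopentyl group is a saturated ring of five carbons; the 4-chlorophenyl group is a benzene ring of six carbons with a chlorine opposite the point of attachment. The alkene is the same in both: a three-carbon chloroalkene in which C7 carries chlorine and a methyl group and is double-bonded to the methylene carbon C8. In the peracid, C10 is joined to O3 by a double bond and to O2 by a single one, and the chain runs on from O2 to O1 to H1.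

Bond changes, same for both reactions: C8-O1 and C7-O1 form, O1-O2 breaks, O1-H1 breaks, and H1-O3 forms. C8-C7 drops to a single bond, O2-C10 rises to a double bond, and C10-O3 drops to a single bond.

Where the varied group sits: directly on C10, which keeps its three neighbours. No bond to C10 forms or breaks; O2 and O3 are next to it, and O1 is two bonds away.

Products of each member: an epoxide, a three-membered ring of two carbons and one oxygen with chlorine and methyl on one carbon, plus the carboxylic acid carrying that member's group.

Two barriers that lie 1.0 kcal/mol or less apart count as too close to call; both members' barriers are counted from the separated molecules; the barriers are told at B3LYP-D3(BJ)/def2-SVP, in the gas phase, all of them; both kinds of energy are asked on one set of geometries, optimised at B3LYP-D3(BJ)/def2-SVP, with the harmonic frequencies from there; 298.15 K and 1 atm, ideal gas, are the conditions of the free energies; two freely moving molecules have become one body at the saddle point, which trades translation and rotation for vibration, and the free energy counts this trade where the electronic energy does not.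

The cyclopentyl member comes to a barrier of 14.2 kcal/mol in electronic energy, the 4-chlorophenyl member to one of 13.0 kcal/mol; the gap is 1.2 kcal/mol, and the lower barrier is the 4-chlorophenyl member's.

In free energy one finds a barrier of 25.0 kcal/mol for the cyclopentyl member and of 23.8 kcal/mol for the 4-chlorophenyl member; between the two lies a gap of 1.2 kcal/mol, the 4-chlorophenyl member being the lower.

The change from electronic energy to free energy moves the cyclopentyl member's barrier by +10.8 kcal/mol and the 4-chlorophenyl member's by +10.8 kcal/mol; the gap, the 4-chlorophenyl member's barrier less the cyclopentyl member's, stays at -1.2 kcal/mol: no move, to the tenth.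

Taking the counted pairs of the class together, 551 pairs of 404 reactions, a gap moves by 0.3 kcal/mol in the median where a barrier moves by 10.9 kcal/mol (sizes alone), and by 0.8 kcal/mol or less in eight pairs of ten; among the 390 pairs with a called gap in electronic energy the order is the same in free energy for 361, the other way round for none and too close to call for 29; this pair is among those counted.

As for a further pair of this class, take the gap in electronic energy as the estimate of the gap in free energy, usually to within 0.8 kcal/mol; a barrier by itself moves by 10.9 kcal/mol in the median, at least twice as far as a gap (0.3 kcal/mol); the 0.8 kcal/mol comes from the spread of the gaps' moves and holds nothing of the error of the harmonic treatment.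

This pair's own move of the gap, 0.0 kcal/mol, lies within the 0.8 kcal/mol of eight in ten; and the order stands: the lower barrier is the 4-chlorophenyl member's in electronic energy and in free energy.

How often such an estimate holds was counted on some computed cases of the class; for further cases it may hold less often.

B3LYP-D3(BJ)/def2-SVP puts the electronic barriers too low. On the same geometries ωB97M-V/def2-TZVP gives electronic barriers of 27.2 kcal/mol for the cyclopentyl member and 24.9 kcal/mol for the 4-chlorophenyl member, though it may overshoot there.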